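`[N-:2]=[N+:5]=[O:4].O=C1C=CC(=O)N1C[CH:9]=[CH2:3]>>O=C1C=CC(=O)N1C[C@H:9]1[O:4][N:5]=[N:2][CH2:3]1` Of the three atoms of the triatomic partner and the two carbons of the allyl double bond, whose charge changes most on the way to the transition state?

As drawn, a linear triatomic of two nitrogens and a terminal oxygen meets the terminal alkene of an allyl group that hangs on the nitrogen of a maleimide ring. Two bonds form, O4-C9 and N2-C3, and a ring of five atoms closes. In the pieces of the pair, partner A is `[N-:2]=[N+:5]=[O:4]`, which bears N2, O4 and N5, and partner B is `[CH2:3]=[CH:9]CN1C(=O)C=CC1=O`, which bears C3 and C9. In the calculation, where the path begins, the two partners lie side by side in one complex.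

The IAO charges on the labelled atoms, at B3LYP-D3(BJ)/def2-SVP, in e, each at the reactant end of the path, at the transition state and at the product end: O4 -0.31, -0.30, -0.29; N5 0.48, 0.30, 0.09; N2 -0.15, -0.15, -0.13; C9 -0.13, -0.07, 0.05; C3 -0.29, -0.27, -0.19.

N5 is the central nitrogen of the triatomic, drawn with a formal positive charge between N2 and O4; the largest shift toward negative charge among the labelled atoms on the way to the transition state is N5's: 0.18 e. The larger part of the shift in charge on the labelled atoms takes place after the transition state.

Bond by bond, the Wiberg order (IAO basis, at B3LYP-D3(BJ)/def2-SVP) at the reactant end of the path, the transition state, the product end: O4-C9 0.00, 0.33, 0.93; N2-C3 0.00, 0.46, 0.99; O4-N5 1.52, 1.38, 1.01; C9-C3 1.97, 1.48, 0.99; N2-N5 2.38, 2.10, 1.95.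

In the mode that belongs to the single imaginary frequency of 456i cm-1 at the transition state, N2-C3 has the largest share of the stretching of the two forming bonds: 57%. The triatomic is drawn linear and ends as three neighbouring members of the new ring, while the allyl carbons C9 and C3 keep their place on the methylene arm of the imide; to reach its shape at the transition state partner A needs 34.8 kcal/mol of electronic energy and partner B 8.9 kcal/mol at B3LYP-D3(BJ)/def2-SVP in the gas phase: the larger part of the distortion is partner A's. Beside that cost of bending the nitrogen-nitrogen-oxygen unit and the alkene stands an electronic interaction energy of -22.0 kcal/mol between the two distorted partners at the transition state at B3LYP-D3(BJ)/def2-SVP in the gas phase. At N5 two of the changing bonds end. The Wiberg orders of an atom's own changing bonds, summed at the reactant end of the path, then at the transition state, then at the product end: N5 (O4-N5 and N2-N5): 3.90, 3.48, 2.96, with a value at the transition state that is neither its lowest nor its highest by as much as 0.10. For the closure of the ring at O4-C9 and N2-C3 the computed result is a barrier in electronic energy above the separated molecules at ωB97M-V/def2-TZVP//B3LYP-D3(BJ)/def2-SVP in the gas phase that comes to 27.3 kcal/mol.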